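In `[BH3-:4][NH3+:9].C1CC1[CH:6]=[O:3]>>[BH2:4][NH2:9].C1CC1[CH2:6][OH:3]` the bonds to be made are H9-O3 and H4-C6, and the bonds to be broken are H9-N9 and B4-H4. Two molecules stand on the left. In the amine borane `[BH3-:4][NH3+:9]`, boron B4 and nitrogen N9 are joined to each other. B4 bears H4 and two further hydrogens, N9 bears H9 and two further hydrogens, and the drawing puts a formal negative charge on B4 and a formal positive charge on N9. The second molecule, `[O:3]=[CH:6]C1CC1`, is an aldehyde: C6 is double-bonded to O3, and C6 also carries one hydrogen and a cyclopropyl ring. Two molecules stand on the right as well. In `[BH2:4][NH2:9]`, B4 and N9 are still joined, each with two hydrogens and neither with a formal charge. The other product, `[OH:3][CH2:6]C1CC1`, is the alcohol, with two hydrogens on C6 and one on O3. The step drawn here, read from left to right, is a transfer of two hydrogens from an amine borane to a carbonyl group.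

Now follow the atoms through the step one at a time. H4 starts on boron and ends on carbon: B4-H4 breaks and H4-C6 forms. H9 starts on nitrogen and ends on oxygen: H9-N9 breaks and H9-O3 forms. C6-O3 drops to a single bond. So the two hydrogens leave neighbouring atoms, B4 and N9, and arrive on neighbouring atoms, C6 and O3.

Next, look at what sits on the reacting atoms. B4 and N9 carry hydrogens and each other, and neither bears a carbon group. O3 in the aldehyde is bonded to C6 alone. C6 is the one reacting atom with a carbon group on it, the cyclopropyl ring, whose three carbons are drawn the same on both sides of the arrow. None of the ring's bonds stands among those that change.

A chemist reading this step wants to place one point on its path. In the calculation a path runs from the saddle point down to both ends. How far have H9-O3, H4-C6, H9-N9 and B4-H4 come at that saddle point, and where does this step stand among its like?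

Energies are electronic, at B3LYP-D3(BJ)/def2-SVP in the gas phase, counted from the complex of the two partners; how far a bond has come means the share made of its change in Wiberg bond order between the path's two ends. The barrier comes to 15.7 kcal/mol, the reaction energy to -13.0 kcal/mol. The saddle point has H9-O3 at 1.32 Å (bond order 0.33), H4-C6 at 1.41 Å (bond order 0.41), H9-N9 at 1.17 Å (bond order 0.57) and B4-H4 at 1.36 Å (bond order 0.53). At the saddle point the four forming and breaking bonds have come 38% of their way on the mean; its class, 97 steps computed alike, has a median of 38%, with eight of ten from 35% to 41%: this step lies inside that span. Halved at the median of their reaction energies, -15.3 kcal/mol, these steps show a median of 38% at the saddle points of the more downhill half and of 39% in the other half: within a point of each other: in this class the two halves do not part; this step is of the less downhill half. Its class beside two others computed alike, in the order of their median reaction energies; each gives that median and the median of how far the bonds have come at the saddle points: a retro-Diels-Alder loss of dinitrogen from a 3,6-dihydropyridazine to a diene, 274 steps: -31.5 kcal/mol, 38%; this step's class, 97 steps: -15.3 kcal/mol, 38%; a [1,5]-sigmatropic shift of a silyl group around a cyclopentadiene ring, 152 steps: +1.4 kcal/mol, 51%. Within 3 points of the median of this step's class: there lie eight of ten or more of its steps, and so much a next step of the class has to allow for.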